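Two new bonds have to be made in `Cl[C:9]#[N+:8][O-:3].O=C1C=C(Br)C(=O)[CH:5]=[CH:4]1>>O=C1C=C(Br)C(=O)[C@H:5]2[C:9](Cl)=[N:8][O:3][C@@H:4]12`: C9-C5 forms and O3-C4 forms. Nothing has to be broken outright. C9-N8 drops to a double bond, and C5-C4 drops to a single bond. Read it as a nitrile oxide with chlorine on its carbon, `[O-][N+]#CCl`, adding across one double bond of a bromobenzoquinone, `O=C1C=CC(=O)C(Br)=C1`.

Take the nitrile oxide. C9 carries the chlorine and is triply bonded to N8, N8 carries a formal plus charge, and O3 carries a formal minus charge. The quinone is a ring of six carbons with two carbonyl groups opposite each other and two carbon-carbon double bonds. One of those double bonds bears the bromine; the other, C5-C4, bears hydrogens alone. The reaction uses the double bond without the bromine. The bromine-bearing double bond stands in the product as it stood in the quinone, and so do both carbonyl groups.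

Orientation needs a careful read. C5 is attached to the carbonyl carbon that neighbours the bromine-bearing carbon, and C4 is attached to the other carbonyl carbon. The carbon end of the nitrile oxide goes to C5 and the oxygen end goes to C4.

Now walk round the new ring: C4, O3, N8, C9, C5 and back to C4. That makes a five-membered ring with one oxygen, one nitrogen and three carbons, fused to the six-membered ring through C5-C4. C9 keeps its chlorine and is doubly bonded to N8 in the product. The formal charges on N8 and O3 are gone, and C4 and C5 each carry one hydrogen and are drawn as stereocentres.

At the saddle point the reacting atoms form a ring of five atoms. How high is the pass to that ring?

Each number in a solvent rests on single points at the gas-phase geometries, in electronic energy at B3LYP-D3(BJ)/def2-SVP, and is set against the gas phase; the barrier is counted from the complex of the two partners; up to 0.5 kcal/mol counts as about the same. For this ring closure the calculation finds a barrier of 9.7 kcal/mol in the gas phase. Acetonitrile leaves the barrier unchanged to the tenth of a kcal/mol in the conductor-like model and lowers it by 0.2 kcal/mol in SMD: both count as about the same as in the gas phase. Toluene leaves the barrier unchanged to the tenth of a kcal/mol in the conductor-like model and raises it by 0.1 kcal/mol in SMD: both count as about the same as in the gas phase. Acetonitrile and toluene leave the barrier about where the other does, 0.0 kcal/mol apart, both in the conductor-like model. By charge is meant the IAO charge. The labelled atoms are C9, N8 and O3 of the nitrile oxide and C4 and C5 of the quinone, and at them C9-C5 forms, O3-C4 forms, C9-N8 drops to a double bond, C5-C4 drops to a single bond, and O3-N8 is drawn single on both sides of the arrow. The labelled atoms bear 0.19 e less charge, whatever its sign, at the transition state than at the reactant end of the path. In every 100 steps computed alike whose labelled atoms bear over 0.10 e less charge, signs aside, at the transition state, acetonitrile in the conductor-like model lowers the barrier in 30, raises it in 35 and leaves it about the same in 35: this step belongs to the 35 with about the same barrier; in SMD acetonitrile leaves this step's barrier about the same.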